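`CC(C)(C)[C:5]([S:3][CH2:6][CH:9]=[CH2:7])=[CH2:4]`

The question is what replacing the tert-butyl group on C5 by a tert-butoxycarbonyl group does to the barrier of this rearrangement, and what differs at the transition state.

The tert-butyl member is drawn as `CC(C)(C)[C:5]([S:3][CH2:6][CH:9]=[CH2:7])=[CH2:4]>>CC(C)(C)[C:5](=[S:3])[CH2:4][CH2:7][CH:9]=[CH2:6]`, and the tert-butoxycarbonyl member starts from `[CH2:7]=[CH:9][CH2:6][S:3][C:5](=[CH2:4])C(=O)OC(C)(C)C`. In both reactants S3 is bonded to C5 and to C6, C5 is double-bonded to C4, and C6 is joined to C9, which is double-bonded to C7. In both, C4-C7 forms and S3-C6 breaks, while C5-S3 and C6-C9 rise to double bonds and C4-C5 and C7-C9 drop to single bonds. S3, C5, C4, C7, C9 and C6 make up the ring of six atoms in which this happens. The varied group sits on C5. That atom gains no new neighbour and loses none. It stands next to C4, where the new bond forms, and next to S3, where the old one breaks.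

From these structures the forecaster reasoned that the ester group would conjugate with the double bond of the reactant. It expected that conjugation to be only partly repaid at the transition state. Negative character there should sit on sulfur and on C4 and should give a carbonyl on C5 little extra help. The forecaster thought the ester would therefore stabilise the reactant somewhat more than the transition state. The tert-butyl group should have no conjugation to give up, and its cost should stay nearly constant along the path. The forecaster concluded that the tert-butyl member would have the lower barrier, and that a definite gap would separate it from the ester member.

Here the level is ωB97M-V/def2-TZVP//B3LYP-D3(BJ)/def2-SVP in the gas phase, energies are told in electronic energy and a barrier is measured from the reactant at its lowest located minimum, save where something else is named. The blind forecast that the tert-butyl member would have the lower barrier does not hold: the barrier in electronic energy above the reactant at its lowest located minimum at ωB97M-V/def2-TZVP//B3LYP-D3(BJ)/def2-SVP in the gas phase for the tert-butyl member, 25.9 kcal/mol, is higher than that for the tert-butoxycarbonyl member, 23.8 kcal/mol. On the size of the difference, the blind forecast of 2.0 kcal/mol for the gap by which the tert-butyl member would lie below the other, both barriers taken in electronic energy above the reactant at its lowest located minimum at ωB97M-V/def2-TZVP//B3LYP-D3(BJ)/def2-SVP in the gas phase, came out 4.1 kcal/mol too large. Set side by side, the barrier in electronic energy above the reactant at its lowest located minimum at ωB97M-V/def2-TZVP//B3LYP-D3(BJ)/def2-SVP in the gas phase of the tert-butoxycarbonyl member lies 2.1 kcal/mol below that of the tert-butyl member. A second comparison of the two barriers stands beside this, in which the barrier in electronic energy above the reactant at its lowest located minimum at B3LYP-D3(BJ)/def2-SVP in the gas phase for the tert-butyl member, 18.9 kcal/mol, and that for the tert-butoxycarbonyl member, 18.6 kcal/mol, are about the same.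

Now the two transition states, one bond at a time. C4 is bonded to C5, and the bond to ask about there is C4-C7. In the calculation, C4-C7 at the transition state of the tert-butoxycarbonyl member, 2.04 Å, is shorter than that bond at the transition state of the tert-butyl member, 2.15 Å. S3 is the other neighbour of C5, and the bond to ask about then is S3-C6. At the saddle points, S3-C6 at the transition state of the tert-butyl member, 2.37 Å, is longer than that bond at the transition state of the tert-butoxycarbonyl member, 2.26 Å.

The bond orders are of Wiberg's kind, in the IAO basis, at B3LYP-D3(BJ)/def2-SVP. How far have these two bonds come in each member? The mean share of their change in bond order that the two forming and breaking bonds have made at the transition state of the tert-butyl member, 48%, and that at the transition state of the tert-butoxycarbonyl member, 48%, are about the same. How evenly do they change? The synchronicity at the transition state of the tert-butoxycarbonyl member, 0.97, is larger than that at the transition state of the tert-butyl member, 0.89. As for the place on the path, the transition state is central in both members. For the end of the step, the reaction energy in electronic energy between the reactant and the product, each at its lowest located minimum at ωB97M-V/def2-TZVP//B3LYP-D3(BJ)/def2-SVP in the gas phase for the tert-butyl member, -4.3 kcal/mol, is lower than that for the tert-butoxycarbonyl member, -0.3 kcal/mol.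

Does the S3-C6 distance at the transition state go along with the barrier here?

In this pair the lower barrier in electronic energy above the reactant at its lowest located minimum at ωB97M-V/def2-TZVP//B3LYP-D3(BJ)/def2-SVP in the gas phase goes with the shorter S3-C6 distance at the transition state.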